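`c1cc(/[N:6]=[CH:7]/[C:5]2=[C:3]([CH3:1])CCC2)co1`

I start with what is drawn. A furan ring sits on N6. N6 is doubled to C7, and C7 carries one hydrogen. C7 is bound to C5. C5 is doubled to C3, and C3 bears the methyl carbon C1. C5 and C3 are members of one ring. That ring is all carbon and has five members. H1 sits on C1, and that is the hydrogen I watch.

The step as drawn: `c1cc(/[N:6]=[CH:7]/[C:5]2=[C:3]([CH3:1])CCC2)co1>>c1cc([NH:6]/[CH:7]=[C:5]2/CCC[C:3]2=[CH2:1])co1`.

I read the two sides against each other. H1-C1 breaks. H1-N6 forms. C1-C3 rises to a double bond, and so does C5-C7. C3-C5 drops to a single bond, and so does C7-N6. The step drawn here, read from left to right, is a [1,5] sigmatropic shift of hydrogen from a methyl group, cis to the imine carbon and facing the lone pair of nitrogen, to the nitrogen of a 1-azadiene, giving a dienamine.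

What should this cost? The forecaster reasoned that a strong carbon-hydrogen bond would have to be largely broken during the reorganisation of the pi system. It expected nitrogen at the receiving end to help. The forecaster thought H1-C1 would be weakened by the adjacent double bond. The forecaster expected the product to be less stable than the reactant. It expected H1 to stand roughly midway between C1 and N6 at the transition state. The forecaster reasoned that the pi shift and the motion of H1 would be coupled. It concluded that the path should run in a single stage, with the breaking and forming bonds changing in concert.

Now I walk the path myself. The level is B3LYP-D3(BJ)/def2-SVP in the gas phase, the energies are given in electronic energy and a barrier is counted from the minimum at the reactant end of the path, unless something else is named. Charges are IAO charges and bond orders are Wiberg bond orders in the IAO basis.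

Where does the transition state lie? The transition state lies at 40% of the stretch of the path in which the bonds change. I look at H1, between C1 and N6. The point at 40% of the stretch of the path in which the bonds change has an electronic energy at B3LYP-D3(BJ)/def2-SVP in the gas phase of 27.2 kcal/mol above the minimum at the reactant end of the path, with 1.33 Å for H1-N6 (bond order 0.44), 1.41 Å for H1-C1 (0.44).

I want the height of that saddle. For it I have a barrier of 30.9 kcal/mol in electronic energy above the minimum at the reactant end of the path at ωB97M-V/def2-TZVP//B3LYP-D3(BJ)/def2-SVP in the gas phase. Beside it stands a barrier of 27.2 kcal/mol in electronic energy above the minimum at the reactant end of the path at B3LYP-D3(BJ)/def2-SVP in the gas phase. The blind forecast of 32.0 kcal/mol for the barrier in electronic energy above the minimum at the reactant end of the path at B3LYP-D3(BJ)/def2-SVP in the gas phase proved 4.8 kcal/mol too high.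

The blind forecast that the transition state would be central holds: the two forming and breaking bonds have made 51% of their change in bond order at the transition state, on average: by that measure (under 40% early, over 60% late) it is central; where it lies on the way, in per cent of the stretch, is another measure.

Where do H1-C1 and H1-N6 stand against each other at the transition state? H1-C1 and H1-N6 are about equally far along at the transition state. I take each bond by its own mark on the stretch. H1-N6 has made half of its change by 41% of the stretch of the path in which the bonds change, and H1-C1 has made half of its change by 39% of that stretch.

On the sequence of the two bonds, the blind forecast that the two bonds would change together along the path is left without a verdict here. The forecast that the path would run in one stage holds: the path has a single stage.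

I turn to H1-N6 and H1-C1 once more, on the far side of the saddle. The point at 99% of the stretch of the path in which the bonds change has an electronic energy at B3LYP-D3(BJ)/def2-SVP in the gas phase of 10.1 kcal/mol above the minimum at the reactant end of the path, with 1.02 Å for H1-N6 (bond order 0.83), 1.95 Å for H1-C1 (0.05). From the point at 99% of that stretch the energy has 5.6 kcal/mol yet to fall to the minimum at the product end of the path. The calculation finds a 4.5 kcal/mol reaction energy in electronic energy between the minima at the two ends of the path at B3LYP-D3(BJ)/def2-SVP in the gas phase.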